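`C[S@@:8](=O)[O:2][CH2:6][C:4](C1CC1)=[CH2:9]`

Which bonds have to be made and broken here? C9-S8 has to form and C6-O2 has to break, and you can read both off the reaction as drawn: `C[S@@:8](=O)[O:2][CH2:6][C:4](C1CC1)=[CH2:9]>>C[S:8](=O)([CH2:9][C:4](C1CC1)=[CH2:6])=[O:2]`. The step drawn here, read from left to right, is a [2,3] rearrangement of an allyl sulfinate to an allyl sulfone. What do you find at the reacting atoms of the reactant, `[CH2:9]=[C:4]([CH2:6][O:2][S@@:8](C)=O)C1CC1`? S8 carries a methyl group and an oxo oxygen and is drawn with a defined configuration. O2 links S8 to the methylene carbon C6. C6 is bonded to C4, C4 bears a cyclopropyl ring, and C4 is double-bonded to the methylene end C9. Which atoms take part in the ring? At the saddle point the reacting atoms S8, O2, C6, C4 and C9 form a ring of five atoms. And what is new in the product, `[CH2:6]=[C:4]([CH2:9][S:8](C)(=O)=[O:2])C1CC1`? C9-S8 is the new bond, C9-C4 drops to a single bond, C4-C6 rises to a double bond, and O2-S8 rises to a double bond. S8 now bears two oxo oxygens, the methyl group and C9, and C6 is now the methylene end. One level throughout, B3LYP-D3(BJ)/def2-SVP, gas phase, geometries and harmonic frequencies included; in this class one molecule passes through the saddle point; each barrier is taken from the reactant at its lowest located minimum. At absolute zero the vibrations still hold energy, the zero-point energy; its change up to the saddle point corrects the electronic barrier. This step shows 36.0 kcal/mol as electronic barrier and 34.8 kcal/mol with zero-point energy, hence a correction of -1.2 kcal/mol. Among 98 steps of this class the correction runs from -1.5 kcal/mol to -0.9 kcal/mol in four cases of five, with -1.2 kcal/mol as its median; the step told here lies inside that range. For a further step of the class: its electronic barrier less 1.2 kcal/mol, margin 0.3 kcal/mol: enough in at least four of five counted steps. Applied here the rule yields 34.8 kcal/mol, the calculation 34.8 kcal/mol; that leaves 0.0 kcal/mol, which is inside the margin.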